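`c1cc([C@H:4]([CH3:6])[O:9][CH:3]=[O:1])co1>>c1cc([CH:4]=[CH2:6])co1.[O:9]=[CH:3][OH:1]`

`Fc1ccccc1[C@@H:4]([CH3:6])[O:9][CH:3]=[O:1]>>Fc1ccccc1[CH:4]=[CH2:6].[O:9]=[CH:3][OH:1]`

Each of the two reactions drawn here, read from left to right, is an ester pyrolysis (syn elimination of an acid from a carboxylic or carbonic ester).

The 3-furyl member and the 2-fluorophenyl member share one reacting core, a formate ester of a secondary alcohol. C4 carries a hydrogen, the methyl carbon C6, the ester oxygen O9 and a ring group. O9 is joined to the formyl carbon C3, and C3 carries the carbonyl oxygen O1. In both reactions O1 takes the hydrogen H6 from the methyl group: the H6-O1 bond forms and the H6-C6 bond breaks. The C4-O9 bond breaks in the same step. C6-C4 rises to a double bond, O9-C3 rises to a double bond, and C3-O1 drops to a single bond. The reacting atoms H6, C6, C4, O9, C3 and O1 form a ring of six atoms at the transition state. The one group that is changed sits directly on C4, an atom that loses its bond to O9. In the 3-furyl member it is a five-membered furan ring, bound through a ring carbon that is not next to the ring oxygen. In the 2-fluorophenyl member it is a benzene ring with fluorine on the carbon next to the point of attachment. Both reactions give formic acid. The other product has C4 and C6 as its vinyl group: a vinylfuran from the 3-furyl member, a fluorostyrene from the 2-fluorophenyl member.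

The zero of both barriers is the reactant at its lowest located minimum; at 1.0 kcal/mol or less a gap counts as too close to call; the geometries come from B3LYP-D3(BJ)/def2-SVP for both levels; the kind of energy and the medium stay the same throughout: electronic energy, in the gas phase. The barriers at B3LYP-D3(BJ)/def2-SVP are 42.0 kcal/mol for the 3-furyl member and 43.5 kcal/mol for the 2-fluorophenyl member; the gap is 1.5 kcal/mol, and the lower barrier is the 3-furyl member's. At ωB97M-V/def2-TZVP the barrier is 47.9 kcal/mol for the 3-furyl member and 49.6 kcal/mol for the 2-fluorophenyl member, a gap of 1.7 kcal/mol with the 3-furyl member as the lower. With the change of level the 3-furyl member's barrier moves by +5.9 kcal/mol and the 2-fluorophenyl member's by +6.1 kcal/mol; the gap between the two, counted as the 2-fluorophenyl member's barrier less the 3-furyl member's, changes from +1.5 kcal/mol to +1.7 kcal/mol, by 0.2 kcal/mol. For the 202 pairs counted in this class, which 216 reactions make up, a single barrier moves by a median of 5.0 kcal/mol, the gap of a pair by a median of 0.6 kcal/mol, signs left aside; eight of ten gaps stay within 1.2 kcal/mol; of the 144 pairs with a called gap at B3LYP-D3(BJ)/def2-SVP the order is the same at ωB97M-V/def2-TZVP for 130, the other way round for none and too close to call for 14; the class's count takes in this pair too. Where a further pair of the class comes in, what the gap is at B3LYP-D3(BJ)/def2-SVP serves as the estimate at ωB97M-V/def2-TZVP, and eight of ten stay within 1.2 kcal/mol of that; against a gap's 0.6 kcal/mol, a barrier's own median move is 5.0 kcal/mol: twice as much or more; how true either level is lies outside these numbers. Worked on this pair: a move of 0.2 kcal/mol, within the allowance of 1.2 kcal/mol; the pair's order holds: the 3-furyl member has the lower barrier at B3LYP-D3(BJ)/def2-SVP and at ωB97M-V/def2-TZVP.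

How often such an estimate holds was counted on some computed cases of the class; for further cases it may hold less often.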